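Take nothing on trust and start with what is drawn: `C[B:7](C)[C:8](C)(C)[C:6](c1cccnc1)=[O:3]>>C[B:7](C)[O:3][C:6](c1cccnc1)=[C:8](C)C`. B7 carries two methyl groups and is bonded to C8. C8 carries two methyl groups of its own and is bonded to C6. C6 is the carbonyl carbon, with a double bond to O3, and it also bears a pyridine ring. C6 lies between O3 and C8. On the right of the arrow, B7 is bonded to O3 and C8 has a double bond to C6. So B7-O3 forms and B7-C8 breaks, while C6-O3 drops to a single bond and C8-C6 rises to a double bond. The pyridine ring and the four methyl groups stay as drawn.

As drawn, from left to right, this step is a 1,3-shift of boron from carbon to oxygen in an alpha-boryl ketone.

What would a forecaster say from the structures alone? The forecaster reasoned that the empty p orbital on B7 would take up a lone pair of O3. It expected oxygen to coordinate to boron at the outset. The forecaster concluded that B7-O3 would change before B7-C8. It expected a single stage for the whole path. The forecaster thought the boron-oxygen bond much stronger than the boron-carbon bond. It argued that the new carbon-carbon double bond would conjugate with the pyridine ring. The forecaster judged the step strongly exothermic, and it expected an early transition state. The forecaster guessed a figure for the barrier as well.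

Now the calculation, and its terms: unless the sentence names something else, read every energy as electronic energy at B3LYP-D3(BJ)/def2-SVP in the gas phase and every barrier as measured from the minimum at the reactant end of the path. In the same spirit, by bond order is meant the Wiberg bond order in the IAO basis, by charge the IAO charge.

How far apart do B7 and O3 stand, and how strong is B7-C8, at a point near the start of the stretch? At 1% of the stretch of the path in which the bonds change, the electronic energy at B3LYP-D3(BJ)/def2-SVP in the gas phase is 3.6 kcal/mol above the minimum at the reactant end of the path, with B7-O3 at 1.90 Å (bond order 0.39), B7-C8 at 1.67 Å (0.83).

Where, then, is the transition state? The transition state is reached at 30% of the stretch of the path in which the bonds change. As to its character, the blind forecast that the transition state would be early does not hold: judged by how far the bond changes have come at the transition state, 44% on average (under 40% early, over 60% late), the transition state is central; the per cent of the stretch says where it lies on the way, which is another measure.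

Does B7-O3 really move ahead of B7-C8, or is it the reverse? B7-O3 has made half of its change by 33% of the stretch of the path in which the bonds change, and B7-C8 has made half of its change by 33% of that stretch. On the sequence of the two, the blind forecast that B7-O3 would change before B7-C8 along the path stays open: the calculation does not settle it.

How many stages does the path have? The forecast that the path would run in one stage holds: the path has a single stage.

How high is the transition state? The calculation gives a 6.1 kcal/mol barrier at ωB97M-V/def2-TZVP//B3LYP-D3(BJ)/def2-SVP in the gas phase, in electronic energy, above the minimum at the reactant end of the path. Next to it stands a 6.8 kcal/mol barrier at B3LYP-D3(BJ)/def2-SVP in the gas phase, in electronic energy, above the minimum at the reactant end of the path. The blind forecast of 18.0 kcal/mol for the barrier in electronic energy above the minimum at the reactant end of the path at B3LYP-D3(BJ)/def2-SVP in the gas phase lies 11.2 kcal/mol over the calculated value.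

What is left of B7-C8, and how short has B7-O3 become, near the close of the stretch? At 98% of the stretch of the path in which the bonds change, the electronic energy at B3LYP-D3(BJ)/def2-SVP in the gas phase is 15.6 kcal/mol below the minimum at the reactant end of the path, with B7-O3 at 1.39 Å (bond order 1.11), B7-C8 at 2.88 Å (0.02). The point at 98% of that stretch is not the path's end: its energy stands 9.4 kcal/mol above the minimum at the product end of the path. The step has a reaction energy of -25.0 kcal/mol at B3LYP-D3(BJ)/def2-SVP in the gas phase, in electronic energy, between the minima at the two ends of the path.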